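Beside the moving bond of `C1[C@H](CC[C@H]([CH2:1][N:2]([CH3:4])[C:5](=[O:6])[c:3]2ccccc2)C1)Nc1nc2c(c(Nc3ccc(cc3)Cl)n1)cccc2`, molecule A, N2 carries the methyl group C4 and the methylene group C1, which leads on to a cyclohexane ring, while C5 carries O6 and a phenyl ring through C3. Beside the moving bond of `c1c2c3c(C4C(c3ccc2)=[C:8](C(C=4c2ccccc2)=O)[C:12]([N:11]([CH2:10]C#C)[CH3:7])=[O:9])cc1`, molecule B, N11 carries the methyl group C7 and the methylene group C10, which leads on to a carbon-carbon triple bond, while C12 carries O9 and the ring carbon C8.

The step, each time, is a rotation about the bond from carbon to nitrogen in a tertiary amide. The drawings are alike at the nitrogen: each has a methyl group and a methylene group, and each has a carbonyl carbon as its third neighbour. They differ in what the methylene group carries and in the ring on the carbonyl carbon. In molecule A that ring is a phenyl ring, and in molecule B it is a cyclopentadienone ring, with C8 standing next to the ketone carbon and joined by a double bond to a carbon of the fused acenaphthylene unit. Both geometries and energies were produced by the neural network potential OrbMol v2.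

Molecule A comes first. C1 and C4 of molecule A trade places: C1 is on the side of O6 before the turn, C4 after the turn. C5-N2 of molecule A moves from 1.36 Å through 1.44 Å at the saddle point to 1.36 Å. The group joined through N2-C1 of molecule A turns as well, and the group joined through C5-C3 of molecule A turns as well. OrbMol v2 aims to copy ωB97M-V in def2-TZVPD. The energies of this turn come next. Barriers count from the starting form, as gas-phase electronic energy. The path crosses a saddle point 11.4 kcal/mol above the start for molecule A. Each barrier comes from one starting conformer only. The step of molecule A ends 2.3 kcal/mol above its start.

Molecule B comes second. Before the turn C10 of molecule B stands on the side of O9, and after the turn C7 does. C12-N11 of molecule B reads 1.43 Å in the transition state, against 1.36 Å before the turn and 1.36 Å after the turn. A turn about C12-C8 of molecule B comes with the motion. Its path crosses a saddle point 17.3 kcal/mol above the start for molecule B. One saddle point was computed per molecule, and more may exist. End minus start of molecule B comes to 0.9 kcal/mol, and the two count as level.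

Molecule B has the higher barrier, 5.9 kcal/mol above that of molecule A. Far from the amide, the cyclohexane ring of molecule A leads through an amino link to a quinazoline, which bears a chlorophenylamino group, whereas the cyclopentadienone ring of molecule B bears a phenyl group on the carbon beyond its ketone. The molecules differ in more than the groups beside the axis.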